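`C[c:2]1[n:3][n:1][cH:5][n:7][n:9]1.C[C:11](C1CC1)=[CH2:10]>>C[C@:2]12[N:3]=[N:1][C@H:5]([N:7]=[N:9]1)[CH2:10][C@:11]2(C)C1CC1`

`C[c:2]1[n:3][n:1][cH:5][n:7][n:9]1.C[C:11](C)=[CH2:10]>>C[C@:2]12[N:3]=[N:1][C@H:5]([N:7]=[N:9]1)[CH2:10][C:11]2(C)C`

One class holds both reactions shown: taken from left to right as drawn, either one is a Diels-Alder reaction of an azine with an alkene or allene.

In the cyclopropyl member and in the methyl member alike, the left-hand side holds one and the same azine, `C[c:2]1[n:3][n:1][cH:5][n:7][n:9]1`. This azine is a six-membered ring of four nitrogen atoms and two carbon atoms. C2 carries a methyl group and C5 a hydrogen. Beside the azine stands an alkene, `C[C:11](C1CC1)=[CH2:10]` in the cyclopropyl member and `C[C:11](C)=[CH2:10]` in the methyl member, with C10 as its methylene end and C11 as its substituted end. The right-hand side of each reaction is a single bicyclic molecule, `C[C@:2]12[N:3]=[N:1][C@H:5]([N:7]=[N:9]1)[CH2:10][C@:11]2(C)C1CC1` for the cyclopropyl member and `C[C@:2]12[N:3]=[N:1][C@H:5]([N:7]=[N:9]1)[CH2:10][C:11]2(C)C` for the methyl member. Two new bonds form, C2-C11 and C5-C10. C11-C10 drops to a single bond. N3-N1 and N9-N7 each rise to a double bond. C2-N3, C2-N9, N7-C5 and N1-C5 each drop to a single bond. The one group that is changed sits on C11, an atom whose bonds change: a cyclopropyl group in the cyclopropyl member, a second methyl group in the methyl member. It stays on C11 on the right-hand side, where C11 is bonded to C2 and C10.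

Reactants and products keep the structures optimised at B3LYP-D3(BJ)/def2-SVP, at whichever level their energy is computed; which member has the lower, that is the more negative, reaction energy is said only for differences above 1.0 kcal/mol; only the level changes; the reaction energies stay electronic and in the gas phase; both reaction energies are defined alike: the difference between the separate, relaxed molecules of the two sides, with the left-hand side subtracted.

At B3LYP/def2-SVP the reaction energy of the cyclopropyl member is -7.1 kcal/mol and that of the methyl member -9.0 kcal/mol; the two differ by 1.9 kcal/mol, with the methyl member the lower.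

At B3LYP-D3(BJ)/def2-SVP the cyclopropyl member shows a reaction energy of -19.1 kcal/mol, the methyl member one of -19.8 kcal/mol: a difference of 0.7 kcal/mol, too close to call.

Run the methyl member's reaction forwards and the cyclopropyl member's backwards, on paper: the energy of that exchange is the methyl member's reaction energy less the cyclopropyl member's.

The cyclopropyl member's reaction energy shifts by -12.0 kcal/mol between B3LYP/def2-SVP and B3LYP-D3(BJ)/def2-SVP; the methyl member's shifts by -10.8 kcal/mol: the difference goes from -1.9 kcal/mol to -0.7 kcal/mol, a change of 1.2 kcal/mol.

The count for this class covers 319 pairs built from 277 reactions: signs aside, the median is 10.3 kcal/mol for a reaction energy's shift and 1.0 kcal/mol for a difference's change, and 2.0 kcal/mol bounds the change in eight pairs out of ten; a lower member can be named at B3LYP/def2-SVP in 261 pairs: at B3LYP-D3(BJ)/def2-SVP the same member is lower in 209, the other in 1, and the call is too close in 51; this pair was itself counted for the class.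

If a pair is a new one of this class, take the difference as it stands at B3LYP/def2-SVP and use that value at B3LYP-D3(BJ)/def2-SVP: eight pairs out of ten stay within 2.0 kcal/mol; the lower member stays the lower in 209 of 261 pairs that can be ranked; for a single reaction energy the median shift is 10.3 kcal/mol: at least twice a difference's 1.0 kcal/mol; the 2.0 kcal/mol reflects how the differences scatter, not how accurate either level is.

For this pair the rule is off by 1.2 kcal/mol, a miss within the 2.0 kcal/mol that covers eight pairs in ten; the ranking that can be given at B3LYP/def2-SVP, with the methyl member lower, is too close to call at B3LYP-D3(BJ)/def2-SVP.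

How often such an estimate holds was counted on some computed cases of the class; for further cases it may hold less often.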